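Let us walk through this case together. Begin with what the forecaster could see: the two sides of the reaction, the bonds that change, the level, the medium and the question asked. What it could not see was a single number from the calculation. You stand in the same place now, so here is the reaction as drawn: `COc1ccccc1C[CH2:6][C:8](=O)[CH:9]=[N+:7]=[N-:1]>>COc1ccccc1C[CH2:6][CH:9]=[C:8]=O.[N:7]#[N:1]`

As drawn, from left to right, this step is a Wolff rearrangement.

Read the left side along the chain. A benzene ring with a methoxy group carries a methylene carbon, then comes the methylene carbon C6, then the carbonyl carbon C8, then C9, which bears one hydrogen and the two nitrogens N7 and N1. On the right, C6 sits on C9, C8 still holds its oxygen, and N7 and N1 have left as dinitrogen. So C6-C9 forms, C6-C8 breaks and C9-N7 breaks, and C8-C9 rises to a double bond and N7-N1 to a triple bond.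

What would you make of that? The forecaster reasoned that C6 is a primary alkyl carbon with no lone pair or pi system to help it bridge. The forecaster judged that the ring and its methoxy group should matter only marginally. The forecaster thought that dinitrogen is a good leaving group and that this should keep the barrier from climbing much. The forecaster concluded that the barrier should lie in the usual range for a thermal rearrangement of this kind with an alkyl group.

And the geometry? The forecaster pictured C6 bridging C8 and C9. It expected C9-N7 to be considerably stretched and C6-C9 to be still long. The forecaster reasoned that bond breaking and bond making would both be partly advanced with neither complete. It concluded that the transition state should be central.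

Now open the calculation and take the whole step. Energies are given in electronic energy at ωB97M-V/def2-TZVP//B3LYP-D3(BJ)/def2-SVP in the gas phase, unless something else is named, and a barrier is counted from the reactant at its lowest located minimum. For the step as drawn, you get a reaction energy in electronic energy between the separate, relaxed molecules of the two sides at ωB97M-V/def2-TZVP//B3LYP-D3(BJ)/def2-SVP in the gas phase that comes to -31.9 kcal/mol.

Ask next about a continuum around the molecule. Going from the gas phase to the SMD (solvation model based on density) continuum model of acetonitrile at B3LYP-D3(BJ)/def2-SVP, in electronic energy, moves the barrier, counted from the reactant at its lowest located minimum, by 0.5 kcal/mol, which counts as about the same. Take the second medium: going from the gas phase to the SMD (solvation model based on density) continuum model of toluene at B3LYP-D3(BJ)/def2-SVP, in electronic energy, moves the barrier, counted from the reactant at its lowest located minimum, by 0.4 kcal/mol, which counts as about the same.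

How high is the climb itself? In the calculation, on the geometries optimised at B3LYP-D3(BJ)/def2-SVP, the saddle point's and those of the minima on both sides, the barrier in electronic energy above the reactant at its lowest located minimum in the gas phase comes to 44.6 kcal/mol at B3LYP-D3(BJ)/def2-SVP, 40.8 kcal/mol at B3LYP/6-31G(d), 46.4 kcal/mol at ωB97X-D/def2-SVP, 40.9 kcal/mol at ωB97X-D/def2-TZVP and 35.8 kcal/mol at ωB97M-V/def2-TZVP. The blind forecast of 28.0 kcal/mol for the barrier in electronic energy above the reactant at its lowest located minimum at ωB97M-V/def2-TZVP//B3LYP-D3(BJ)/def2-SVP in the gas phase was 7.8 kcal/mol too low.

What sits at the top of that climb? You find a saddle point with a single imaginary frequency of 310i cm-1. Along the path the bonds change in one stage. Follow the mode itself: C9-N7 makes up 78% of the stretching of the three forming and breaking bonds in the imaginary mode, C6-C9 makes up 19% of the stretching of the three forming and breaking bonds in the imaginary mode, and C6-C8 makes up 3% of the stretching of the three forming and breaking bonds in the imaginary mode.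

Now the lengths, bond by bond, beginning with the one that forms. The path ends with C6-C9 measuring 1.51 Å at the product end of the path, and the saddle point has C6-C9 measuring 2.22 Å at the transition state. The forecast of 2.05 Å for C6-C9 was 0.17 Å too short.

Turn to the bond to nitrogen. The path opens with C9-N7 measuring 1.31 Å at the reactant end of the path, and the saddle point has C9-N7 measuring 2.11 Å at the transition state. The forecast of 1.95 Å for C9-N7 was 0.16 Å too short.

What about the bond that C6 leaves? The path opens with C6-C8 measuring 1.52 Å at the reactant end of the path, and the saddle point has C6-C8 measuring 1.60 Å at the transition state. C6-C8 at the transition state, 1.60 Å, is shorter than C6-C9, 2.22 Å.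

Lengths give you one measure, and the bonding gives you another. By bond order is meant the Wiberg bond order in the IAO basis, by charge the IAO charge, at B3LYP-D3(BJ)/def2-SVP. At the saddle point the calculation has C9-N7 with a bond order of 0.25 at the transition state, C6-C9 with a bond order of 0.18 and C6-C8 with a bond order of 0.79. Two further bonds belong beside them, with C8-C9 with a bond order of 1.39 and N7-N1 with a bond order of 2.90. Look at N7 as well, which carries a charge of 0.26 e on N7 at the reactant end of the path and a charge of 0.03 e on N7 at the transition state.

How far has each bond come? Take the bond to nitrogen: C9-N7 has covered 81% of the way to its product bond order. At C6, C6-C9 has covered 18% of the way to its product bond order, and C6-C8 has covered 19% of the way to its product bond order. On average the three forming and breaking bonds stand at 39% of their change in bond order, with a synchronicity of 0.47 at the transition state. The blind forecast that the transition state would be central does not hold: this is an early transition state.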